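The ring of atoms in which the bonds change is put together from the two molecules of this reaction: `COC(=O)[C:3](C)=[N+:4]=[N-:7].N#C[C:1]#[C:2]C#N>>COC(=O)[C@:3]1(C)[N:4]=[N:7][C:2](C#N)=[C:1]1C#N`. As drawn, from left to right, this step is a 1,3-dipolar cycloaddition of a diazo compound to an alkyne. At the saddle point the reacting atoms C3, N4, N7, C2 and C1 form that ring, five atoms in all.

The diazo compound `COC(=O)[C:3](C)=[N+:4]=[N-:7]` has its reacting carbon in C3. This carbon bears a methyl group and a methyl ester group, with the carbonyl carbon of the ester bonded straight to it, and it carries no hydrogen. C3 is doubly bonded to N4, and N4 is doubly bonded to the end nitrogen N7. As drawn, N4 has a formal plus charge and N7 a formal minus charge, and the molecule as a whole is neutral.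

The alkyne `N#C[C:1]#[C:2]C#N` is dicyanoacetylene. Its central triple bond joins C1 to C2, and each of these two carbons bears one cyano group and nothing else. The two ends of the triple bond carry the same group, and the molecule has no hydrogen at all.

Two bonds form in this step. C3-C1 forms between the diazo carbon and one alkyne carbon, and N7-C2 forms between the end nitrogen and the other alkyne carbon. C3-N4 drops to a single bond. C1-C2 drops to a double bond. N4-N7 is drawn as a double bond on both sides of the arrow. The cyano groups stay on C1 and C2, the methyl and ester groups stay on C3, and nothing leaves. New in the product is a ring of five atoms, uncharged as drawn, and C3 is now a stereocentre bearing four different groups: methyl, ester, N4 and C1.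

B3LYP-D3(BJ)/def2-SVP for energies, geometries and harmonic frequencies alike, ideal gases at 298.15 K and 1 atm each; in this class two molecules meet at the saddle point, and barriers count from the separated molecules. A Gibbs free energy of activation adds to the electronic barrier the changes in zero-point energy, thermal enthalpy and, times minus the temperature, entropy. This reaction's barrier: 8.2 kcal/mol in electronic energy, 20.3 kcal/mol in free energy; the correction is +12.1 kcal/mol. By itself the entropy term is +12.0 kcal/mol: two molecules that moved freely are one unit at the saddle point, and that motion is now vibration. 227 reactions counted for the class: a median correction of +12.8 kcal/mol, four in five between +11.6 kcal/mol and +14.4 kcal/mol; here it lies inside that range. Adding 12.8 kcal/mol to the electronic barrier of each of these reactions gave the one in free energy to within 1.6 kcal/mol in at least four cases in five: the margin to keep. Here: 21.0 kcal/mol by the sum, 20.3 kcal/mol by the calculation: 0.7 kcal/mol apart, inside the margin.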